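Two bonds have to be made in `[CH2:5]=[S+:2][O-:9].O=C(C1CC1)[CH:3]=[CH2:7]>>O=C(C1CC1)[C@H:3]1[CH2:5][S:2][O:9][CH2:7]1`: C5-C3 and O9-C7. C5-S2 and C3-C7 are drawn double on the left, and each drops to a single bond on the right. C5 is the methylene carbon of `[CH2:5]=[S+:2][O-:9]` and O9 its oxygen, with S2 between them. C3 and C7 are the two alkene carbons of `[CH2:7]=[CH:3]C(=O)C1CC1`; C3 bears the carbonyl group with its cyclopropyl ring, and C7 is a methylene end. The product is a five-membered ring running C3, C5, S2, O9, C7, and the carbonyl group stays on C3.

The step drawn here, read from left to right, is a 1,3-dipolar cycloaddition of a sulfine (a thiocarbonyl oxide) to an alkene.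

The saddle point and the minima on both sides were optimised at B3LYP-D3(BJ)/def2-SVP in the gas phase. At that saddle point the reacting atoms form a ring of five atoms, the arrangement is exo, and the carbonyl group on C3 is s-trans. How high is the barrier, what is the reaction energy, and how far do these numbers differ from level to level?

Unless something else is named, an energy here is an electronic energy at B3LYP-D3(BJ)/def2-SVP in the gas phase, and a barrier is counted from the separated molecules. The calculation arrives at an 8.1 kcal/mol barrier in electronic energy above the separated molecules at B3LYP-D3(BJ)/def2-SVP in the gas phase. The step as a whole comes with a reaction energy in electronic energy between the separate, relaxed molecules of the two sides at B3LYP-D3(BJ)/def2-SVP in the gas phase that comes to -44.0 kcal/mol.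

What does a change of basis set give? The answer for the saddle point is a 15.4 kcal/mol barrier in electronic energy above the separated molecules at B3LYP-D3(BJ)/def2-TZVP//B3LYP-D3(BJ)/def2-SVP in the gas phase. Its counterpart for the whole step is a reaction energy in electronic energy between the separate, relaxed molecules of the two sides at B3LYP-D3(BJ)/def2-TZVP//B3LYP-D3(BJ)/def2-SVP in the gas phase that comes to -27.2 kcal/mol. Going from B3LYP-D3(BJ)/def2-SVP to B3LYP-D3(BJ)/def2-TZVP//B3LYP-D3(BJ)/def2-SVP, in electronic energy in the gas phase, raises the barrier, counted from the separated molecules, by 7.3 kcal/mol.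

What does a change of functional give on that basis set? The saddle point now comes out with a 14.1 kcal/mol barrier in electronic energy above the separated molecules at PBE0-D3(BJ)/def2-TZVP//B3LYP-D3(BJ)/def2-SVP in the gas phase. For the whole step there is a reaction energy in electronic energy between the separate, relaxed molecules of the two sides at PBE0-D3(BJ)/def2-TZVP//B3LYP-D3(BJ)/def2-SVP in the gas phase that comes to -36.1 kcal/mol. Going from B3LYP-D3(BJ)/def2-SVP to PBE0-D3(BJ)/def2-TZVP//B3LYP-D3(BJ)/def2-SVP, in electronic energy in the gas phase, raises the barrier, counted from the separated molecules, by 6.0 kcal/mol.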